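The reacting atoms at the transition state form a ring of six atoms, exo in shape, and the step that closes this ring is drawn as `CS(=O)(=O)/[CH:2]=[CH:8]/[CH:7]=[CH2:3].c1coc(C[CH:9]=[O:1])c1>>CS(=O)(=O)[C@@H:2]1[CH:8]=[CH:7][CH2:3][C@@H:9](Cc2ccco2)[O:1]1`. On the left, C2, C8, C7 and C3 are the four carbons of an open chain, with the methylsulfonyl group on C2. C9 and O1 are the aldehyde carbon and its oxygen, and a methylene joins C9 to a furan ring. The step drawn here, read from left to right, is a hetero-Diels-Alder reaction of a diene with a heterodienophile. Two bonds form, C3-C9 and C2-O1. Reading the drawn product ring, C3-C7, C8-C2 and C9-O1 each drop to a single bond, and C7-C8 rises to a double bond.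

What has to be known before anyone quotes a barrier for this change? A barrier is a difference between two energies, so a sceptic asks what stands at each end of it. Where does the count start? With which method is the energy taken? In what surroundings?

The terms need fixing first: unless something else is named, an energy here is an electronic energy at ωB97M-V/def2-TZVP on geometries from B3LYP-D3(BJ)/def2-SVP in the gas phase and a barrier is counted from the separated molecules. For the saddle point of this step, the calculation finds a 23.8 kcal/mol barrier at ωB97M-V/def2-TZVP//B3LYP-D3(BJ)/def2-SVP in the gas phase, in electronic energy, above the separated molecules.

Is that start beyond question? Once the two partners have met, the same saddle point has a 29.6 kcal/mol barrier at ωB97M-V/def2-TZVP//B3LYP-D3(BJ)/def2-SVP in the gas phase, in electronic energy, above the complex of the two partners. How far apart do the two zeros lie on the surface where the geometries were optimised? Counted from the complex of the two partners the barrier in electronic energy at B3LYP-D3(BJ)/def2-SVP in the gas phase is 9.6 kcal/mol higher than counted from the separated molecules. The depth of the complex is no sharp number here: in a double-zeta basis close partners borrow each other's basis functions, and that lowers both the complex and the transition state by a few kcal/mol against the separated molecules.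

The next thing to test is the method. What does each level make of identical structures? With the saddle point and the minima on both sides kept as optimised at B3LYP-D3(BJ)/def2-SVP, the barrier in electronic energy above the separated molecules in the gas phase comes to 16.2 kcal/mol at B3LYP-D3(BJ)/def2-SVP, 22.6 kcal/mol at ωB97X-D/6-311+G(d,p), 20.3 kcal/mol at ωB97X-D/def2-SVP, 25.6 kcal/mol at ωB97X-D/def2-TZVP and 23.8 kcal/mol at ωB97M-V/def2-TZVP. And what is each shift against the level that supplied the geometries? Going from B3LYP-D3(BJ)/def2-SVP to ωB97X-D/6-311+G(d,p)//B3LYP-D3(BJ)/def2-SVP, in electronic energy in the gas phase, raises the barrier, counted from the separated molecules, by 6.4 kcal/mol. Going from B3LYP-D3(BJ)/def2-SVP to ωB97X-D/def2-SVP//B3LYP-D3(BJ)/def2-SVP, in electronic energy in the gas phase, raises the barrier, counted from the separated molecules, by 4.1 kcal/mol. Going from B3LYP-D3(BJ)/def2-SVP to ωB97X-D/def2-TZVP//B3LYP-D3(BJ)/def2-SVP, in electronic energy in the gas phase, raises the barrier, counted from the separated molecules, by 9.4 kcal/mol.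

That leaves the surroundings. What happens to the count once a continuum replaces empty space around the molecules? At B3LYP-D3(BJ)/def2-SVP, in electronic energy, a conductor-like polarizable continuum model of acetonitrile in place of the gas phase raises the barrier, counted from the separated molecules, by 3.8 kcal/mol, and at B3LYP-D3(BJ)/def2-SVP, in electronic energy, the SMD (solvation model based on density) continuum model of acetonitrile in place of the gas phase raises the barrier, counted from the separated molecules, by 3.5 kcal/mol. For the second medium, at B3LYP-D3(BJ)/def2-SVP, in electronic energy, a conductor-like polarizable continuum model of toluene in place of the gas phase raises the barrier, counted from the separated molecules, by 2.0 kcal/mol, and at B3LYP-D3(BJ)/def2-SVP, in electronic energy, the SMD (solvation model based on density) continuum model of toluene in place of the gas phase raises the barrier, counted from the separated molecules, by 2.1 kcal/mol.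

Where does the step lead, once the ring has closed? The step has a reaction energy of -22.8 kcal/mol at ωB97M-V/def2-TZVP//B3LYP-D3(BJ)/def2-SVP in the gas phase, in electronic energy, between the minima at the two ends of the path. The path shows a reaction energy of -22.1 kcal/mol at B3LYP-D3(BJ)/def2-SVP in the gas phase, in electronic energy, between the minima at the two ends of the path.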